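What could the forecaster see, and what was hidden? It had the drawn structures, the list of bonds that change, the method and the medium, and the questions. It had no energy, no distance and no bond order from the calculation.

The structures themselves say this. The reactant `[H]/N=[C:3](\N)[N:1](O)[C:6](=C)[NH2:2]` has N1 at its middle, and N1 carries a hydroxyl group and is bonded to both C3 and C6. C6 also bears a methylene end and the amino nitrogen N2. The products are `N=[C:3](N)[NH2:2]` and `C=[C:6]=[N:1]O`. To get there, C3-N2 forms, N1-C3 breaks and C6-N2 breaks. The four reacting atoms, C3, N1, C6 and N2, make up a ring of four atoms at the transition state.

From this the forecaster reasoned that the lone pair on N2 could attack C3, and that N1 would take up the electrons of the bond it gives up. It thought that the hydroxyl group on N1 would help N1 to leave. The forecaster argued that a ring of four atoms should give poor orbital overlap, so it expected a costly climb. It expected the lone pairs on the heteroatoms and a stabilised product to take something off that cost. Both cleaving bonds should, in the forecaster's view, be stretched but still partly present at the saddle point. The forecaster pictured C6-N2 as the longer of the two, since it thought that this bond would be giving up its conjugation. It expected N1-C3 to be the shorter one, because it thought that the incoming nitrogen would assist the cleavage. The forecaster judged bond making and bond breaking to be about equally advanced, and it assumed a reaction energy close to zero, so it expected a central transition state.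

What has to be known first? The geometry of the saddle point, bond by bond. How long is the bond between N1 and C3 there? The optimised structures have N1-C3 measuring 1.41 Å at the reactant end of the path and N1-C3 measuring 2.02 Å at the transition state. On this distance, the forecast of 1.85 Å for N1-C3 came out 0.17 Å too short.

And the other cleaving bond? The same geometries show C6-N2 measuring 1.38 Å at the reactant end of the path and C6-N2 measuring 1.50 Å at the transition state. The forecast of 1.95 Å for C6-N2 came out 0.45 Å too long. Set side by side, N1-C3 at the transition state, 2.02 Å, is longer than C6-N2, 1.50 Å. The new bond is found as C3-N2 measuring 1.57 Å at the transition state.

A length alone does not tell how far a bond has changed, and a second yardstick is needed: bond orders are Wiberg bond orders in the IAO basis and charges are IAO charges, at B3LYP-D3(BJ)/def2-SVP. By that yardstick C3-N2 stands at 66% of its change in bond order at the transition state, and N1-C3 stands at 63% of its change in bond order. For the third bond, C6-N2 stands at 26% of its change in bond order. Averaged over both cleaving bonds, bond breaking lies further behind bond making than the forecaster judged. As for the sequence, along the path C6-N2 lags behind N1-C3, and along the path C6-N2 lags behind C3-N2. Is there a break anywhere on the way? In the calculation the path runs in one stage. Does charge move while this happens? On the nitrogen that is released from C3 the calculation finds N1 with a charge of -0.02 e at the reactant end of the path and N1 with a charge of -0.31 e at the transition state. The migrating nitrogen appears as N2 with a charge of -0.49 e at the reactant end of the path and N2 with a charge of -0.25 e at the transition state.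

Where on the path does the saddle point then stand? Over the whole set, on average the three forming and breaking bonds stand at 52% of their change in bond order. Regarding its position, the blind forecast that the transition state would be central holds: this is a central transition state.

What remains is the height, and an energy needs its convention stated: what follows is electronic energy at ωB97M-V/def2-TZVP on geometries from B3LYP-D3(BJ)/def2-SVP in the gas phase wherever nothing else is named, with each barrier counted from the minimum at the reactant end of the path. Between the ends of the path lies a 15.2 kcal/mol reaction energy in electronic energy between the minima at the two ends of the path at ωB97M-V/def2-TZVP//B3LYP-D3(BJ)/def2-SVP in the gas phase. At this level and between these minima, the reaction is more uphill than the forecaster assumed. The climb to the ring of four atoms comes out as a barrier of 66.4 kcal/mol in electronic energy above the minimum at the reactant end of the path at ωB97M-V/def2-TZVP//B3LYP-D3(BJ)/def2-SVP in the gas phase. Against that figure, the blind forecast of 38.0 kcal/mol for the barrier in electronic energy above the minimum at the reactant end of the path at ωB97M-V/def2-TZVP//B3LYP-D3(BJ)/def2-SVP in the gas phase came out 28.4 kcal/mol too low.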